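In `[CH:4]#[N+:5][CH2-:8].c1cc([C:3]#[CH:7])co1>>c1cc([C:3]2=[CH:7][CH2:8][N:5]=[CH:4]2)co1`, a furan ring sits on C3 of the alkyne and a single hydrogen on C7, the two carbons of its triple bond. As drawn, from left to right, this step is a 1,3-dipolar cycloaddition of a nitrile ylide to an alkyne. The nitrile ylide `[CH:4]#[N+:5][CH2-:8]` is a chain of three heavy atoms: C4, with one hydrogen, is triple-bonded to N5, and N5 is single-bonded to C8, a methylene carbon. As drawn, N5 bears a formal positive charge and C8 a formal negative charge. The alkyne `[CH:7]#[C:3]c1ccoc1` is a furan with an ethynyl group, joined to the ring through a carbon one atom removed from the ring oxygen. The product `[CH:4]1=[N:5][CH2:8][CH:7]=[C:3]1c1ccoc1` is a neutral molecule of two rings linked by a single bond: the furan and a five-membered ring of four carbons and one nitrogen. Its new bonds are C4-C3 and C8-C7, which join the two ends of the ylide to the two carbons of the alkyne. No bond is gone outright on the product side. The carbon-nitrogen triple bond of the ylide is a double bond in the product, and C3-C7 is a double bond there as well. Beside that double bond, C3 holds single bonds to C4 and to the furan ring, and C8 lies in the new ring between N5 and C7. The geometries come from B3LYP-D3(BJ)/def2-SVP and stay the same at both levels; a reaction energy is the difference between the separate, relaxed molecules of the two sides; the energies are electronic, in the gas phase. This step's reaction energy is -92.5 kcal/mol at B3LYP-D3(BJ)/def2-SVP and -87.4 kcal/mol at B3LYP-D3(BJ)/def2-TZVP; that is a shift of +5.1 kcal/mol. For this class (296 counted steps), shifts run from +5.1 kcal/mol to +6.4 kcal/mol in eight cases of ten, with a median of +5.6 kcal/mol; among those counted, this step lies at the lower end of that span. With a further step of this class in hand, add 5.6 kcal/mol to the value at B3LYP-D3(BJ)/def2-SVP, and the result estimates that step's reaction energy at B3LYP-D3(BJ)/def2-TZVP, give or take 0.8 kcal/mol, as far as that span reaches from the median; such a margin covers the move from one level to the other and says nothing of the error left at the second. This step by the rule: -92.5 kcal/mol plus 5.6 kcal/mol comes to -86.9 kcal/mol; at B3LYP-D3(BJ)/def2-TZVP the calculation gives -87.4 kcal/mol, a gap of 0.5 kcal/mol, inside the margin.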